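In the reactant `COC[CH2:9][S:7][S@@:6](=[O:2])C(C)(C)C`, S6 carries a tert-butyl group and O2, and it is bonded to S7. S7 is joined to C9, and C9 bears H9 and a methoxymethyl group. The step in question is `COC[CH2:9][S:7][S@:6](C(C)(C)C)=[O:2]>>COC[CH:9]=[S:7].CC(C)(C)[S:6][OH:2]`. As drawn, from left to right, this step is a syn elimination of a thiosulfinate over five centres, giving a thiocarbonyl compound and a sulfenic acid. Reading the two sides against each other, H9 moves from C9 to O2. H9-O2 forms, while H9-C9 and S7-S6 break. C9-S7 rises to a double bond, and S6-O2 drops to a single bond. At the transition state the reacting atoms form a ring of five atoms.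

How high is that saddle point? One saddle point can be quoted as several numbers, all correct. Which kind of energy is meant, and from which minimum is the count taken? Unless something else is named, barriers are counted from the reactant at its lowest located minimum and given in electronic energy, in the gas phase, at ωB97M-V/def2-TZVP//B3LYP-D3(BJ)/def2-SVP. For this saddle point the calculation gives a 29.3 kcal/mol barrier above the reactant at its lowest located minimum, in electronic energy at ωB97M-V/def2-TZVP//B3LYP-D3(BJ)/def2-SVP in the gas phase.

Zero-point energy is the vibrational energy that a molecule keeps even in its lowest vibrational state. Including it leaves a 25.7 kcal/mol barrier above the reactant at its lowest located minimum, in electronic energy with zero-point energy at ωB97M-V/def2-TZVP//B3LYP-D3(BJ)/def2-SVP in the gas phase. The same comparison can be made on the geometry level: at B3LYP-D3(BJ)/def2-SVP in the gas phase, electronic energy with zero-point energy in place of electronic energy lowers the barrier, counted from the reactant at its lowest located minimum, by 3.6 kcal/mol. The next term in the sequence brings a 25.4 kcal/mol barrier above the reactant at its lowest located minimum, in enthalpy at ωB97M-V/def2-TZVP//B3LYP-D3(BJ)/def2-SVP in the gas phase. The step after that comes to a 25.6 kcal/mol barrier above the reactant at its lowest located minimum, in free energy (harmonic, 1 atm) at ωB97M-V/def2-TZVP//B3LYP-D3(BJ)/def2-SVP in the gas phase. Treating the low modes separately gives a 25.8 kcal/mol barrier above the reactant at its lowest located minimum, in free energy (low modes after Grimme, 1 atm) at ωB97M-V/def2-TZVP//B3LYP-D3(BJ)/def2-SVP in the gas phase. Changing the standard state brings a 25.6 kcal/mol barrier above the reactant at its lowest located minimum, in free energy (harmonic, 1 M) at ωB97M-V/def2-TZVP//B3LYP-D3(BJ)/def2-SVP in the gas phase. With the low modes treated as before, the saddle point has a 25.8 kcal/mol barrier above the reactant at its lowest located minimum, in free energy (low modes after Grimme, 1 M) at ωB97M-V/def2-TZVP//B3LYP-D3(BJ)/def2-SVP in the gas phase.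

A further question is the zero of the count. The path itself begins at a minimum of its own, and from that point the calculation has a 27.9 kcal/mol barrier above the minimum at the reactant end of the path, in electronic energy at ωB97M-V/def2-TZVP//B3LYP-D3(BJ)/def2-SVP in the gas phase.

Where does the step lead? The step has a reaction energy of 19.1 kcal/mol between the minima at the two ends of the path, in electronic energy at ωB97M-V/def2-TZVP//B3LYP-D3(BJ)/def2-SVP in the gas phase. The same path has a reaction energy of 11.0 kcal/mol between the minima at the two ends of the path, in electronic energy at B3LYP-D3(BJ)/def2-SVP in the gas phase.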